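Read the drawing for what sits on the reacting atoms: `CC(=O)[N-:8][N+:4](C)=[CH2:3].C[C:9](C#N)=[CH2:1]>>CC(=O)[N:8]1[N:4](C)[CH2:3][C@@:9](C)(C#N)[CH2:1]1`. As drawn, from left to right, this step is a 1,3-dipolar cycloaddition of an azomethine imine to an alkene.

Start with the azomethine imine, where the three atoms that matter stand in a row: N8, N4 and C3. N8 carries the formal negative charge and has the acetyl group on it, so a carbonyl carbon stands right next to this reacting nitrogen. N4, the middle atom, carries the formal positive charge and a methyl group. It is joined to N8 by a single bond and to C3 by a double bond. C3 is a plain methylene end, with two hydrogens on it.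

Now the alkene. All its groups sit on one end of the double bond: C9 holds a methyl group and a cyano group, and no hydrogen. C1, at the other end, is a methylene with two hydrogens. The methyl and cyano groups therefore stand directly on a carbon that has to take up a new bond.

Two bonds form in the step as drawn. C3-C9 forms, joining the methylene end of the azomethine imine to the substituted alkene carbon. N8-C1 forms, joining the acetyl-bearing nitrogen to the methylene end of the alkene. C3-N4 drops to a single bond, and C9-C1 drops to a single bond.

What is new on the right is a neutral five-membered ring with its two nitrogens side by side, the formal charges gone. C9 is now a quaternary ring carbon and a stereocentre, drawn with one configuration.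

Geometries from B3LYP-D3(BJ)/def2-SVP; on them electronic energies in the gas phase, barriers from the separated molecules. +5.4 kcal/mol: by so much this step's barrier moves from B3LYP-D3(BJ)/def2-SVP, 3.3 kcal/mol, to ωB97M-V/def2-TZVP, 8.7 kcal/mol. For that change the class's median is +5.7 kcal/mol over 95 steps computed alike; eight of ten lie between +5.0 kcal/mol and +7.1 kcal/mol; this step lies inside that span. In eight of ten or more of these steps the class's median, added to the barrier at B3LYP-D3(BJ)/def2-SVP, gave the barrier at ωB97M-V/def2-TZVP to within 1.4 kcal/mol: on a next step of the class computed alike allow for that much. Tried on this step: 9.0 kcal/mol expected, 8.7 kcal/mol found at ωB97M-V/def2-TZVP: off by 0.3 kcal/mol, inside the allowance.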